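I begin with the bonds to make and break, on the labelled atoms of `Br/[CH:1]=[CH:8]/[CH:6]=[CH2:4].FC[CH:3]=[O:2]>>FC[C@H:3]1[C@H:1](Br)[CH:8]=[CH:6][CH2:4][O:2]1`. C1-C3 forms. C4-O2 forms. C3-O2 drops to a single bond. C1-C8 drops to a single bond, and C6-C4 does too. C8-C6 rises to a double bond. Bromine stays on C1, and the fluoromethyl group stays on C3. The new ring holds C3, C1, C8, C6, C4 and O2, six atoms in all. The transition state is exo.

As drawn, from left to right, this step is a hetero-Diels-Alder reaction of a diene with a heterodienophile.

How high is the barrier of this step? Which energy do I mean by that, and from which zero do I count it? I need one convention to begin with. What follows is electronic energy at ωB97M-V/def2-TZVP on geometries from B3LYP-D3(BJ)/def2-SVP in the gas phase, with each barrier counted from the separated molecules, wherever nothing else is named. On that footing the calculation gives a barrier that comes to 24.2 kcal/mol in electronic energy above the separated molecules at ωB97M-V/def2-TZVP//B3LYP-D3(BJ)/def2-SVP in the gas phase.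

Now I walk through the kinds of energy. Zero-point energy comes in, and the computed saddle point carries a barrier that comes to 27.0 kcal/mol in electronic energy with zero-point energy above the separated molecules at ωB97M-V/def2-TZVP//B3LYP-D3(BJ)/def2-SVP in the gas phase. Enthalpy is the next kind, with a barrier that comes to 25.7 kcal/mol in enthalpy above the separated molecules at ωB97M-V/def2-TZVP//B3LYP-D3(BJ)/def2-SVP in the gas phase. The free energy of activation is the difference in Gibbs energy between the transition state and its starting point, the quantity that enters the rate constant. The free-energy count brings a barrier that comes to 40.8 kcal/mol in free energy (harmonic, 1 atm) above the separated molecules at ωB97M-V/def2-TZVP//B3LYP-D3(BJ)/def2-SVP in the gas phase. The low modes get their own treatment, and the result is a barrier that comes to 40.9 kcal/mol in free energy (low modes after Grimme, 1 atm) above the separated molecules at ωB97M-V/def2-TZVP//B3LYP-D3(BJ)/def2-SVP in the gas phase. Changing the standard state, I arrive at a barrier that comes to 38.9 kcal/mol in free energy (harmonic, 1 M) above the separated molecules at ωB97M-V/def2-TZVP//B3LYP-D3(BJ)/def2-SVP in the gas phase. With both changes in place I have a barrier that comes to 39.0 kcal/mol in free energy (low modes after Grimme, 1 M) above the separated molecules at ωB97M-V/def2-TZVP//B3LYP-D3(BJ)/def2-SVP in the gas phase.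

Now the zero. So far I have counted from the separated molecules. The two partners also form a complex, and that minimum at the reactant end of the path is a starting point of its own. From that minimum the calculation has a barrier that comes to 25.5 kcal/mol in electronic energy above the complex of the two partners at ωB97M-V/def2-TZVP//B3LYP-D3(BJ)/def2-SVP in the gas phase. In free energy with the same zero, I read a barrier that comes to 31.2 kcal/mol in free energy (harmonic, 1 M) above the complex of the two partners at ωB97M-V/def2-TZVP//B3LYP-D3(BJ)/def2-SVP in the gas phase. Next I compare the two zeros themselves. Counted from the complex of the two partners the barrier in electronic energy at B3LYP-D3(BJ)/def2-SVP in the gas phase is 4.4 kcal/mol higher than counted from the separated molecules. Keep basis-set superposition in mind: with a double-zeta basis, partners that sit close use each other's basis functions, so the complex and the saddle point both come out a few kcal/mol too low relative to the separated molecules.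

Where does the step lead? The path closes with a reaction energy of -24.8 kcal/mol in electronic energy between the minima at the two ends of the path at B3LYP-D3(BJ)/def2-SVP in the gas phase. The step carries a reaction energy of -27.1 kcal/mol in electronic energy between the minima at the two ends of the path at ωB97M-V/def2-TZVP//B3LYP-D3(BJ)/def2-SVP in the gas phase.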